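Here is the molecule: `CC(=O)c1ccc(Nc2c(C(C)=O)[s:3][c:5]([NH:6][C:4]([CH2:1]C#N)=[O:7])c2C#N)cc1` Start at the far end, at the acetyl group on the benzene ring. Straight across that ring sits an amino nitrogen, which bridges to a thiophene. The thiophene carries an acetyl group on the carbon beside S3 and a nitrile on the carbon beside C5, and C5, bonded to S3, carries N6. N6 holds H6 and bonds to the carbonyl carbon C4, which holds O7 and C1, the methylene with a nitrile on it. That bond, C4-N6, is the moving part. What happens here is a rotation around the carbon-nitrogen bond in an N-aryl amide. The forecast comes first here, then the calculation. The origin of the energies and geometries is a neural network potential, OrbMol v2.

The forecaster saw the kind of step, the drawing and a short note on the start, and no number. It read the start as the usual trans secondary amide, with C5 on the side of O7 and H6 pointing away from the carbonyl oxygen, and it took a contact between S3 and O7 to hold the amide flat against the thiophene. The end form, it reasoned, put the ring opposite O7 and near the cyanomethyl group at C1, losing that contact and gaining some crowding, perhaps with a little ring twist as relief. It priced the change as the cost in a simple anilide plus the lost attraction between S3 and O7. For the barrier it looked at how strongly the N6 lone pair donates into C4: the electron-poor thiophene, with its nitrile and acetyl groups, competes for that pair and weakens the partial double bond, while the cyanomethyl group makes C4 hungrier for electrons and partly counteracts this. It also figured that the ring's competing conjugation persisted at the transition state, where the lone pair could flow fully into the ring, and it put the barrier below that of simple alkyl amides, with the cost of breaking the contact included. At the saddle it had C4-N6 losing its double-bond character and stretching, with N6 slightly pyramidal.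

Now the calculation. OrbMol v2 mimics ωB97M-V/def2-TZVPD. Keep that pedigree in mind for the numbers ahead. Barriers count from the first minimum, as gas-phase electronic energy. The search located a saddle point 14.0 kcal/mol above the start. A single starting conformer underlies the barrier. The step ends 4.5 kcal/mol above its start, which leaves a barrier of 9.5 kcal/mol for the way back.

Now the geometry, walking outward from the moving bond. The side of O7 is held by C5 before the turn and by H6 after the turn. The torsion O7-C4-N6-H6 passes from about 175° through 58° at the transition state to about 5°. The torsion angle O7-C4-N6-C5 moves from about -5° before the turn to -81° at the saddle and to about 175° after the turn. C4-N6 goes from 1.38 Å through 1.46 Å in the transition structure to 1.39 Å. C4-O7 is 1.20 Å before the turn, 1.19 Å in the transition state and 1.20 Å after the turn. The angle sum at N6 is 360° before the turn, about 345° at the transition state and 359° after the turn. At the transition state C5 and H6 straddle the carbonyl plane and lean toward O7. C5-N6 turns as well on the way: at the saddle point the tilt about C5-N6, counted from flat, comes to about 20°; it is about 55° before the turn and about 70° after the turn. The forecaster's guess that the amide starts flat against the thiophene did not hold for this conformer. A turn about C4-C1 comes with the motion. Just one of the two paths over the top was computed.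

Time to score the forecast against all this. The guess for the barrier, 15.0 kcal/mol, ended up 1.0 kcal/mol too high. The guess of 4.5 kcal/mol for the end minus the start met the computed value. On the axis at the transition state the forecaster gave 1.44 Å, which is 0.02 Å too short.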